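In `CN(C)C(=O)[C:8]#[C:3][CH2:9][O:2][CH:5]=[CH2:4]>>CN(C)C(=O)[C:8]([CH2:4][CH:5]=[O:2])=[C:3]=[CH2:9]` the bond to make is C4-C8 and the bond to break is O2-C9. As drawn, from left to right, this step is a propargyl Claisen-type [3,3]-sigmatropic rearrangement to an allene.

I read the reactant `[CH2:4]=[CH:5][O:2][CH2:9][C:3]#[C:8]C(=O)N(C)C` from the amide end. A dimethylamide group sits on C8, and C8 is triple-bonded to C3. Neither alkyne carbon bears a hydrogen. C3 carries the methylene carbon C9, and C9 is tied to the ether oxygen O2. On its other side O2 carries a vinyl group, with C5, bearing one hydrogen, as the inner carbon and C4, bearing two, as the terminal carbon. The reactant is an open chain with an alkyne on one side of the ether oxygen and an alkene on the other. The two carbons to be joined are the far ends of that stretch: C4 on the vinyl side, and C8, the alkyne carbon that holds the amide.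

At the saddle point the reacting atoms C4, C5, O2, C9, C3 and C8 form a ring of six atoms. In the same step C5-O2 rises to a double bond, C9-C3 rises to a double bond, C4-C5 drops to a single bond, and C3-C8 drops to a double bond.

The product `[CH2:9]=[C:3]=[C:8]([CH2:4][CH:5]=[O:2])C(=O)N(C)C` is again an open chain. New in it are an allene running through C8, C3 and C9, with C9 as its methylene end, and an aldehyde at C5. C4 is now a methylene bridge from C8 to the aldehyde carbon, and C8 holds the dimethylamide group and that bridge.

Both barriers are electronic energies in the gas phase, counted from the reactant at its lowest located minimum, on geometries from B3LYP-D3(BJ)/def2-SVP. +4.6 kcal/mol: by so much this step's barrier moves from B3LYP-D3(BJ)/def2-SVP, 29.0 kcal/mol, to ωB97M-V/def2-TZVP, 33.6 kcal/mol. Of its class 112 steps are computed alike: for them that move has a median of +4.7 kcal/mol, and eight of ten lie between +4.0 kcal/mol and +6.5 kcal/mol: this step lies inside that span. Add the class's median to a barrier at B3LYP-D3(BJ)/def2-SVP: in eight of ten or more of these steps the sum lay within 1.8 kcal/mol of the barrier at ωB97M-V/def2-TZVP; on a next step of the class allow for as much. This step's own sum, 33.7 kcal/mol, misses its barrier at ωB97M-V/def2-TZVP by 0.1 kcal/mol: within the allowance; taken as it is, the barrier at B3LYP-D3(BJ)/def2-SVP misses that at ωB97M-V/def2-TZVP by 4.6 kcal/mol; this step is itself among the 112 steps counted.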